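Cyano groups sit directly on both reacting carbons of one molecule, and methyl and trifluoromethyl groups sit next to the reacting carbons of the other, in the reaction as drawn: `C[C:7]1=[CH:11][CH:12]=[C:13](C(F)(F)F)[CH2:1][CH2:9]1.N#C/[CH:8]=[CH:5]/C#N>>C[c:7]1[cH:11][cH:12][c:13](C(F)(F)F)[cH:1][cH:9]1.N#C[CH2:8][CH2:5]C#N`.

The step drawn here, read from left to right, is a transfer of two hydrogens from a dihydroarene to an alkene, drawn as one step.

The dihydroarene, `C[C:7]1=[CH:11][CH:12]=[C:13](C(F)(F)F)[CH2:1][CH2:9]1`, is a six-membered ring of carbons in which C7-C11 and C12-C13 are drawn as double bonds, linked through the ring single bond C11-C12. C7 bears the methyl group and C13 the trifluoromethyl group. The remaining ring atoms, C1 and C9, are adjacent methylene carbons: C1 is bonded to C13, and C9 to C7. Each carries two hydrogens, of which H1 on C1 and H9 on C9 are the ones transferred. The alkene, `N#C/[CH:8]=[CH:5]/C#N`, has a double bond between C8 and C5, and each of these carbons bears one cyano group and one hydrogen. H1-C1 breaks and H1-C8 forms; C9-H9 breaks and H9-C5 forms. C8-C5 drops to a single bond, and C8 and C5 now each bear two hydrogens beside the cyano group. C1-C9, C1-C13, C9-C7 and C11-C12 gain double-bond character: the new ring is a benzene ring in which C1 and C9 each bear one hydrogen.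

Measured from the separated molecules, the two barriers share one level, B3LYP-D3(BJ)/def2-SVP in the gas phase, which also gave geometries and harmonic frequencies; in this class two molecules meet at the saddle point. No vibration is ever at rest; what all of them keep at absolute zero is the zero-point energy, and its change enters the barrier. This step has an electronic barrier of 19.4 kcal/mol; with zero-point energy it stands at 16.0 kcal/mol: a correction of -3.4 kcal/mol. Over 50 counted steps of the class: a median correction of -3.1 kcal/mol, -3.6 kcal/mol to -2.4 kcal/mol for four in five; this step's correction lies inside that range. Take 3.1 kcal/mol off a further step's electronic barrier to estimate its barrier with zero-point energy; of the class's counted steps at least four in five lay within the margin, 0.7 kcal/mol. Here: 16.3 kcal/mol with the median correction, 16.0 kcal/mol by the calculation: 0.3 kcal/mol apart, inside the margin. This step's electronic barrier is better taken from ωB97M-V/def2-TZVP, which on the same geometries gives 30.3 kcal/mol.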